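The bonds to make stand out in `O=[C:7]=[C:3](Cl)Cl.COC(=O)[C:8]#[C:1]C(C)(C)C>>COC(=O)[C:8]1=[C:1](C(C)(C)C)[C:7](=O)[C:3]1(Cl)Cl`: C3-C8 and C7-C1 are the two new ones. As drawn, from left to right, this step is a [2+2] cycloaddition of a ketene with an alkyne to a cyclobutenone. Nothing is lost outright, but two existing bonds change on the way. C3-C7, drawn as the double bond of the ketene, drops to a single bond. C1-C8, the triple bond of the alkyne, ends as the double bond of the ring.

A synthetic chemist looks next at who carries what. C3 brings its two chlorines along, and C7 keeps its oxygen as the ring ketone. C8 holds the ester group and C1 holds the tert-butyl group, so the new C7-C1 bond joins the ketone carbon to the carbon bearing the tert-butyl group. The product `COC(=O)C1=C(C(C)(C)C)C(=O)C1(Cl)Cl` has a four-membered ring.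

A drawing gives no energy. For that there is a calculation: the saddle point and the minima on both sides were optimised at B3LYP-D3(BJ)/def2-SVP. Every other level here is a single point on those structures. The open questions are plain ones. How high is the barrier to closing this ring? How far does that number differ from level to level on these structures? And what reaction energy comes out at each level?

One convention comes before any number. Unless something else is named, an energy here is an electronic energy at B3LYP-D3(BJ)/def2-SVP in the gas phase and a barrier is counted from the complex of the two partners.

Start with the shifts. Keep the basis set of the geometry's own level and swap the functional. With B3LYP-D3(BJ)/def2-SVP as the reference, PBE0-D3(BJ)/def2-SVP//B3LYP-D3(BJ)/def2-SVP gives a barrier, counted from the complex of the two partners, that is 3.6 kcal/mol lower, in electronic energy in the gas phase. The next level changes functional and basis set at once. With B3LYP-D3(BJ)/def2-SVP as the reference, ωB97X-D/6-311+G(d,p)//B3LYP-D3(BJ)/def2-SVP gives a barrier, counted from the complex of the two partners, that is 2.1 kcal/mol higher, in electronic energy in the gas phase.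

Now the barriers themselves, with the geometry's own level leading and the others in the order just taken. One set of structures, the saddle point and the minima on both sides as optimised at B3LYP-D3(BJ)/def2-SVP, gives a barrier in electronic energy above the complex of the two partners in the gas phase of 18.8 kcal/mol at B3LYP-D3(BJ)/def2-SVP, 15.2 kcal/mol at PBE0-D3(BJ)/def2-SVP and 20.9 kcal/mol at ωB97X-D/6-311+G(d,p).

Last comes the energy of the whole step, in the same order of levels. The geometry's own level brings a -50.7 kcal/mol reaction energy in electronic energy between the minima at the two ends of the path at B3LYP-D3(BJ)/def2-SVP in the gas phase. The first single point brings a -60.4 kcal/mol reaction energy in electronic energy between the minima at the two ends of the path at PBE0-D3(BJ)/def2-SVP//B3LYP-D3(BJ)/def2-SVP in the gas phase. The second single point brings a -54.5 kcal/mol reaction energy in electronic energy between the minima at the two ends of the path at ωB97X-D/6-311+G(d,p)//B3LYP-D3(BJ)/def2-SVP in the gas phase.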